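The question is how the bonds change along `O=[C:5]=[C:4](Cl)Cl.Clc1ccccc1C[C:3]#[CH:1]>>O=[C:5]1[C:4](Cl)(Cl)[C:3](Cc2ccccc2Cl)=[CH:1]1` and how high the step climbs in energy.

Partner A is `O=[C:5]=[C:4](Cl)Cl`, which bears C4 and C5, and partner B is `[CH:1]#[C:3]Cc1ccccc1Cl`, which bears C1 and C3. In partner A, C4 carries two chlorine atoms and a double bond to C5, and C5 carries the oxygen through a second double bond. In partner B, C1 is the alkyne end and bears one hydrogen. C3 is the inner alkyne carbon and bears a methylene group, which links it to a benzene ring with a chlorine atom on the ring carbon next to the point of attachment. As drawn, from left to right, this step is a [2+2] cycloaddition of a ketene with an alkyne to a cyclobutenone. Two bonds form, C4-C3 and C5-C1. C4-C5 drops to a single bond, and C1-C3 is drawn triple on the left and double on the right. The product as drawn holds a four-membered ring.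

Three questions are open. Do the two new bonds grow in step, or does one of them run ahead? Where between reactants and product does the transition state lie? Which partner gives electrons?

Charges are IAO charges and bond orders are Wiberg bond orders in the IAO basis, at B3LYP-D3(BJ)/def2-SVP. The optimised saddle point has lengths of 2.83 Å for C4-C3 and 1.79 Å for C5-C1 at the transition state. The path ends with C4-C3 measuring 1.52 Å at the product end of the path and C5-C1 measuring 1.49 Å. In terms of electron sharing, the saddle point has a bond order of 0.09 for C4-C3 at the transition state and a bond order of 0.50 for C5-C1, while the two multiple bonds of the partners stand at a bond order of 1.46 for C4-C5 and a bond order of 2.34 for C1-C3. C4-C3 has covered 9% of the way to its product bond order, and C5-C1 has covered 48% of the way to its product bond order. Along the path C4-C3 lags behind C5-C1. The path runs in two stages through a single transition state, with no minimum between them.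

How does the position of this point come out? The two forming bonds have made 29% of their change in bond order on average at the transition state, and the transition state is early.

For the direction of electron flow, the frontier orbitals come in first: the gap from the HOMO of partner B to the LUMO of partner A at B3LYP-D3(BJ)/def2-SVP, 4.2 eV, is smaller than the gap from the HOMO of partner A to the LUMO of partner B at B3LYP-D3(BJ)/def2-SVP, 5.9 eV. The charges at the saddle point answer the question directly: partner B has given up 0.30 e of charge at the transition state, and partner A has taken up 0.30 e of charge at the transition state.

Now the energy. Unless the sentence names something else, read every energy as electronic energy at ωB97M-V/def2-TZVP on geometries from B3LYP-D3(BJ)/def2-SVP in the gas phase and every barrier as measured from the separated molecules. The calculation gives a barrier that comes to 13.9 kcal/mol above the separated molecules, in electronic energy at ωB97M-V/def2-TZVP//B3LYP-D3(BJ)/def2-SVP in the gas phase.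

What does it cost to bend each partner into shape, and what does their contact pay back? In the calculation, the 24.5 kcal/mol of electronic energy to distort partner A, the 6.6 kcal/mol of electronic energy to distort partner B and the electronic interaction energy of -23.9 kcal/mol between them add up to the barrier of 7.2 kcal/mol in electronic energy above the separated molecules at B3LYP-D3(BJ)/def2-SVP in the gas phase.

Where does the step end? It comes to a reaction energy of -57.6 kcal/mol between the separate, relaxed molecules of the two sides, in electronic energy at ωB97M-V/def2-TZVP//B3LYP-D3(BJ)/def2-SVP in the gas phase.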